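Let me start with what the forecaster had in front of it: the structures, the bonds that change, the level, the medium and the question. It saw no number of the calculation. You begin from the same place, so here is the step as drawn: `[N-:2]=[N+:3]=[O:4].C[C:6]#[C:8]c1cc(F)cc(F)c1>>C[c:6]1[n:2][n:3][o:4][c:8]1-c1cc(F)cc(F)c1`.

The step drawn here, read from left to right, is a 1,3-dipolar cycloaddition of nitrous oxide to an alkyne.

Partner A is `[N-:2]=[N+:3]=[O:4]`, which bears N2, N3 and O4, and partner B is `C[C:6]#[C:8]c1cc(F)cc(F)c1`, which bears C6 and C8. Read the drawing with me. In partner A, N2 carries the formal negative charge and N3 the formal positive charge, with O4 at the other end of the chain. In partner B, a triple bond joins C6 and C8; C6 bears a methyl group and C8 a difluorophenyl ring. Two bonds form, O4-C8 on one side and N2-C6 on the other. The product ring holds five atoms: C6, N2, N3, O4 and C8.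

What would someone make of this with no computer at hand? The forecaster reasoned that this dipole would be sluggish. It reasoned that the terminal oxygen would be a weak nucleophile. It thought the three-atom unit would be very stable and that bending it would cost much energy. The forecaster expected only weak polarisation of the triple bond, since the difluorophenyl group on C8 should withdraw mildly and the methyl group on C6 should donate mildly. Each of these features was expected to raise the barrier.

Which bond would be the shorter one at the transition state? The forecaster reasoned that N2 should be the better nucleophile (probably a mistake, as the oxygen is usually the more nucleophilic end of nitrous oxide) and that C6 should be the better acceptor of the new bond. It expected N2-C6 to be the shorter bond. It expected O4-C8 to stay longer, since, on that view, conjugation of C8 with the ring and the poor donor ability of oxygen should hold it back.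

And the look of the transition state? The forecaster judged the step to be strongly exothermic. It reasoned that distortion of the dipole would still set the price of the climb. The forecaster concluded that the transition state should be central.

Now open the calculation, and take the frontier orbitals to begin with. It places the HOMO of partner B at -6.6 eV at B3LYP-D3(BJ)/def2-SVP and the LUMO of partner A at -0.5 eV at B3LYP-D3(BJ)/def2-SVP. Which pairing of the two partners is the closer one? The gap from the HOMO of partner B to the LUMO of partner A at B3LYP-D3(BJ)/def2-SVP, 6.1 eV, is smaller than the gap from the HOMO of partner A to the LUMO of partner B at B3LYP-D3(BJ)/def2-SVP, 8.1 eV.

What does the path look like? The path has a single stage, and its saddle point has a single imaginary frequency of 470i cm-1.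

You need one convention before any energy: what follows is free energy (low modes after Grimme, 1 M) at ωB97M-V/def2-TZVP on geometries from B3LYP-D3(BJ)/def2-SVP in the gas phase, with each barrier counted from the complex of the two partners, wherever nothing else is named. How high is the climb? The calculation gives a barrier of 35.1 kcal/mol above the complex of the two partners, in free energy (low modes after Grimme, 1 M) at ωB97M-V/def2-TZVP//B3LYP-D3(BJ)/def2-SVP in the gas phase. The blind forecast of 37.0 kcal/mol for the barrier in free energy (low modes after Grimme, 1 M) above the complex of the two partners at ωB97M-V/def2-TZVP//B3LYP-D3(BJ)/def2-SVP in the gas phase lies 1.9 kcal/mol over the calculated value and counts as a hit.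

And where does the path end? Next comes a reaction energy of -35.6 kcal/mol between the minima at the two ends of the path, in free energy (low modes after Grimme, 1 M) at ωB97M-V/def2-TZVP//B3LYP-D3(BJ)/def2-SVP in the gas phase.

Go back to the saddle point and take the nitrogen end of the new ring, where the optimised structure has N2-C6 at 2.02 Å at the transition state. The forecast of 2.05 Å for N2-C6 is 0.03 Å longer than the calculated value and counts as a hit.

Then the oxygen end, with O4-C8 at 2.19 Å. The forecast of 2.40 Å for O4-C8 is 0.21 Å longer than the calculated value.

For scale, the product end has N2-C6 at 1.38 Å at the product end of the path and O4-C8 at 1.34 Å. Of the stretching of the two forming bonds in the imaginary mode, N2-C6 makes up 65%.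

One more convention, for what comes next: the charges are IAO charges and the bond orders are of Wiberg's kind, in the IAO basis, at B3LYP-D3(BJ)/def2-SVP. How far have the bonds come? The bond order of N2-C6 at the transition state, 0.38, is larger than that of O4-C8, 0.26. Inside the old partners you find a bond order of 1.43 for O4-N3 at the transition state, a bond order of 2.11 for N3-N2 and a bond order of 2.36 for C8-C6. How much charge has moved? Partner A has taken up 0.11 e of charge at the transition state. N2-C6 has covered 30% of the way to its product bond order at the transition state, and O4-C8 has covered 22% of the way to its product bond order. On average the two forming bonds stand at 26% of their change in bond order. The blind forecast that the transition state would be central does not hold: the transition state is early.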